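Which bonds have to be made and broken when this molecule comes apart: `COC(=O)[C:6]1=[C:5](c2ccc(Cl)cc2)[C@@H:1]2O[C@H:7]1[CH:3]=[CH:9]2>>COC(=O)[c:6]1[c:5](-c2ccc(Cl)cc2)[cH:1]o[cH:7]1.[CH:9]#[CH:3]`?

Two bonds have to break, C1-C9 and C7-C3. The step drawn here, read from left to right, is a retro-Diels-Alder loss of an alkyne from a 7-oxanorbornadiene to a furan.

Let us read the left side slowly, atom by atom. The molecule `COC(=O)[C:6]1=[C:5](c2ccc(Cl)cc2)[C@H:1]2[CH:9]=[CH:3][C@@H:7]1O2` is bicyclic: a six-membered carbon ring spanned by one oxygen atom. Going round that ring, you meet C1, C5, C6, C7, C3 and C9 in that order. The oxygen atom is bonded to C1 and to C7, and each of these two carbons also carries one hydrogen. The ring holds two double bonds, C5-C6 and C3-C9. C5 bears a para-chlorophenyl group, C6 bears a methyl ester group, and C3 and C9 carry one hydrogen each.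

Now look at what the two breaking bonds do. C1-C9 and C7-C3 are the two links that tie the unit of C3 and C9 to the rest of the molecule, one at each of its carbons. Once both are gone, the right side holds two separate molecules. The furan `COC(=O)[c:6]1[cH:7]o[cH:1][c:5]1-c1ccc(Cl)cc1` is a five-membered ring holding one oxygen atom. Its ring atoms are that oxygen, C1, C5, C6 and C7. The alkyne `[CH:9]#[CH:3]` consists of C3, C9 and their hydrogens alone.

What has to be made lies between atoms that were already joined. C1-C5 rises to a double bond, and so does C6-C7. C5-C6 drops to a single bond. C3-C9 rises to a triple bond.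

Each reaction energy is taken between the separate, relaxed molecules of the two sides; all energies are electronic energies in the gas phase; the two levels differ in how the energy is computed, not in the structures: the geometries are those of B3LYP-D3(BJ)/def2-SVP.

This step's reaction energy reads 19.9 kcal/mol at B3LYP-D3(BJ)/def2-SVP and 15.0 kcal/mol at B3LYP-D3(BJ)/def2-TZVP: the reaction energy shifts by -4.9 kcal/mol.

Within the class, over 242 counted steps, the median shift is -4.5 kcal/mol, with eight of ten between -6.1 kcal/mol and -3.8 kcal/mol; this step, one of those counted, lies inside that span.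

For a further step in this class, the reaction energy at B3LYP-D3(BJ)/def2-TZVP is estimated as the one at B3LYP-D3(BJ)/def2-SVP less 4.5 kcal/mol, with a margin of 1.6 kcal/mol, that span's farthest reach from its median; it is the shift's spread that the margin measures: how near either level comes to the true value is another matter.

This step by the rule: 19.9 kcal/mol less 4.5 kcal/mol comes to 15.4 kcal/mol, where B3LYP-D3(BJ)/def2-TZVP gives 15.0 kcal/mol, 0.4 kcal/mol away, inside the margin.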